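We begin at the reactant end of the path, and we draw the step in full: `O=C1CC[N+:1](=[CH2:4])[N-:2]1.c1cc([C:8]#[CH:7])co1>>O=C1CC[N:1]2[CH2:4][CH:7]=[C:8](c3ccoc3)[N:2]12`. Take the left partner, `O=C1CC[N+:1](=[CH2:4])[N-:2]1`. It is a five-membered ring made of a carbonyl carbon, two methylene carbons and two nitrogens bonded to each other. N1 carries the positive formal charge and a double bond out of the ring to the methylene carbon C4. N2 carries the negative formal charge and is bonded to N1 and to the carbonyl carbon. The other partner, `c1cc([C:8]#[CH:7])co1`, is a terminal alkyne: C7 bears a hydrogen, and C8 is bonded to a furan ring.

On the right stands `O=C1CC[N:1]2[CH2:4][CH:7]=[C:8](c3ccoc3)[N:2]12`. We count two five-membered rings in it besides the furan, and they share the nitrogen-nitrogen bond. Comparing the two sides, we see that two bonds form, C4-C7 and N2-C8. C4-N1 drops to a single bond. C7-C8 is triple on the left and double on the right. C4 ends up bonded to N1 and C7, and C8 ends up bonded to C7, N2 and the furan ring. C7 keeps its hydrogen. The formal charges on N1 and N2 are gone on the right, while the carbonyl group and both methylene carbons stand as drawn on the left.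

The step drawn here, read from left to right, is a 1,3-dipolar cycloaddition of an azomethine imine to an alkyne.

Let us fix our terms at the board. Here the level is B3LYP-D3(BJ)/def2-SVP in the gas phase, energies are told in electronic energy and a barrier is measured from the complex of the two partners, save where something else is named. The bond orders are of Wiberg's kind, in the IAO basis and the charges are IAO charges. The path runs in one stage.

Where does the transition state lie? The transition state is reached at 27% of the stretch of the path in which the bonds change. Now we put a finger on C4-C7 and on N2-C8: the point at 24% of the stretch of the path in which the bonds change has an electronic energy at B3LYP-D3(BJ)/def2-SVP in the gas phase of 13.5 kcal/mol above the complex of the two partners, with 2.17 Å for C4-C7 (bond order 0.32), 2.59 Å for N2-C8 (0.13).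

How high is the path at its transition state? The calculation gives a 13.6 kcal/mol barrier at B3LYP-D3(BJ)/def2-SVP in the gas phase, in electronic energy, above the complex of the two partners, and beside it stands an 18.1 kcal/mol barrier at ωB97M-V/def2-TZVP//B3LYP-D3(BJ)/def2-SVP in the gas phase, in electronic energy, above the complex of the two partners.

How far have the bond changes come there? Judged by how far the bond changes have come at the transition state, 25% on average (under 40% early, over 60% late), the transition state is early; the per cent of the stretch says where it lies on the way, which is another measure.

Which of the two new bonds has come further at that point? C4-C7 is further along than N2-C8 at the transition state.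

And do C4-C7 and N2-C8 change together or one after the other? Along the path N2-C8 lags behind C4-C7. We mark both on the board: C4-C7 has made half of its change by 33% of the stretch of the path in which the bonds change, and N2-C8 has made half of its change by 70% of that stretch.

Once more we read C4-C7 and N2-C8: the point at 99% of the stretch of the path in which the bonds change has an electronic energy at B3LYP-D3(BJ)/def2-SVP in the gas phase of 33.1 kcal/mol below the complex of the two partners, with 1.52 Å for C4-C7 (bond order 1.01), 1.49 Å for N2-C8 (0.97). The path goes on beyond the point at 99% of that stretch: the energy there is still 17.0 kcal/mol above the minimum at the product end of the path. For the step as drawn we have a -50.1 kcal/mol reaction energy at B3LYP-D3(BJ)/def2-SVP in the gas phase, in electronic energy, between the minima at the two ends of the path.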